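`Brc1ccc([C:4]2=[CH:2][CH:8]=[CH:9][CH2:3][S:7]2)cc1>>Brc1ccc([C:4](/[CH:2]=[CH:8]\[CH:9]=[CH2:3])=[S:7])cc1`

`COC(=O)[C:4]1=[CH:2][CH:8]=[CH:9][CH2:3][S:7]1>>COC(=O)[C:4](/[CH:2]=[CH:8]\[CH:9]=[CH2:3])=[S:7]`

The pair shown is made of two reactions of a single class: from left to right as drawn, a six-electron ring opening of a 2H-thiopyran, in which the bond from sulfur to the saturated ring carbon breaks, to an open-chain thiocarbonyl compound with a cis middle double bond each time.

The single change between the two structures is the group on C4: the 4-bromophenyl member carries a 4-bromophenyl group there, and the methoxycarbonyl member carries a methoxycarbonyl group. Everything else in the drawings is the same. On the left-hand side of each reaction stands a six-membered ring with one sulfur atom in it. Reading round that ring gives S7, C4, C2, C8, C9 and C3, and C3 is the saturated carbon, bonded to S7. On the right-hand side stands an open chain, with a thiocarbonyl sulfur at one end and a methylene carbon at the other. S7 is that sulfur and C3 is that methylene carbon.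

For both members, S7-C3 breaks. S7-C4 rises to a double bond. C3-C9 rises to a double bond. C8-C2 rises to a double bond. C9-C8 drops to a single bond. C2-C4 drops to a single bond.

The changed group sits on C4 on both sides of each reaction. That puts it directly on an atom whose bonds change, as C4 belongs to S7-C4 and C2-C4. S7, one end of the broken bond, is its neighbour's neighbour: the group is bonded to C4, and C4 is bonded to S7.

Lower means further towards the negative; at 1.0 kcal/mol or less apart, two reaction energies are too close to call; both reaction energies are defined alike: the difference between the reactant and the product, each at its lowest located minimum, with the left-hand side subtracted; neither the kind of energy nor the level changes: each number is an electronic reaction energy at B3LYP-D3(BJ)/def2-SVP; the structures of reactants and products were optimised once, in the gas phase, and both media use them.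

In the gas phase the reaction energy of the 4-bromophenyl member is 13.9 kcal/mol and that of the methoxycarbonyl member 19.2 kcal/mol: a difference of 5.3 kcal/mol, and the 4-bromophenyl member lies lower.

For the reaction energy in a conductor-like polarizable continuum model of toluene the calculation returns 13.8 kcal/mol for the 4-bromophenyl member and 19.3 kcal/mol for the methoxycarbonyl member; the two differ by 5.5 kcal/mol, with the 4-bromophenyl member the lower.

On paper, the methoxycarbonyl member's reaction forwards and the 4-bromophenyl member's backwards add up to an exchange, whose energy is the methoxycarbonyl member's reaction energy less the 4-bromophenyl member's.

Putting the conductor-like model of toluene in place of the gas phase shifts the 4-bromophenyl member's reaction energy by -0.1 kcal/mol and the methoxycarbonyl member's by +0.1 kcal/mol; that takes the difference from +5.3 kcal/mol to +5.5 kcal/mol: a change of 0.2 kcal/mol.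

For this class the count runs over 222 pairs, which draw on 205 reactions: a reaction energy shifts by 0.7 kcal/mol in the median, a difference by 0.3 kcal/mol (sizes only); eight in ten differences change by 0.6 kcal/mol at most; 181 pairs can be ranked in the gas phase, and in the conductor-like model of toluene the ranking is unchanged in 177, reversed in none and lost, as too close, in 4; this pair was itself counted.

Looking ahead to the next pair of this class, take the difference in the conductor-like model of toluene to be its value in the gas phase: within 0.6 kcal/mol of that value eight times out of ten; in 177 of the 181 ranked pairs the lower member stays the same; single reaction energies are shifted at least twice as much, 0.7 kcal/mol against 0.3 kcal/mol in the median; the 0.6 kcal/mol reflects how the differences scatter, not how accurate the continuum model is.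

This pair's own difference changes by 0.2 kcal/mol between the two settings, within the rule's 0.6 kcal/mol; in the gas phase as in the conductor-like model of toluene, the lower reaction energy belongs to the 4-bromophenyl member.

How often such an estimate holds was counted on some computed cases of the class; for further cases it may hold less often.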